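In `C/[N+:6]([CH2-:10])=[CH:7]/[C:9](C)=[O:8].COC(=O)O[CH:2]=[CH2:5]>>COC(=O)O[C@@H:2]1[CH2:10][N:6](C)[C@H:7]([C:9](C)=[O:8])[CH2:5]1`, two bonds have to be made, C7-C5 and C10-C2, and the alkene bond C5-C2 drops to a single bond, as does the double bond N6-C7. The step drawn here, read from left to right, is a 1,3-dipolar cycloaddition of an azomethine ylide to an alkene. The ylide `[CH2-:10]/[N+:6](C)=[CH:7]\[C:9](C)=[O:8]` has C10, N6 and C7 as its three-atom chain. N6 carries a methyl group and the formal positive charge, and it is double-bonded to C7. C10 is a methylene end with the formal negative charge. C7 bears one hydrogen and an acetyl group, with C9 as the carbonyl carbon of that group and O8 as its oxygen. The alkene `[CH2:5]=[CH:2]OC(=O)OC` has two different ends: C2 bears one hydrogen and the methoxycarbonyloxy group, attached through oxygen, and C5 is a terminal methylene. The product `COC(=O)O[C@H:2]1[CH2:5][C@@H:7]([C:9](C)=[O:8])[N:6](C)[CH2:10]1` carries no formal charges and holds a new five-membered ring of N6, C7, C5, C2 and C10, a pyrrolidine. In that ring, C7 with its acetyl group and C2 with its methoxycarbonyloxy group are stereocentres. Barriers from the separated molecules, in electronic energy, in the gas phase, on geometries optimised at B3LYP-D3(BJ)/def2-SVP. This step's numbers are for its exo transition state, which lies above the endo one. This step's barrier is 6.2 kcal/mol at M06-2X/def2-TZVP and 5.9 kcal/mol at ωB97M-V/def2-TZVP: it moves by -0.3 kcal/mol. In its class, 170 steps computed alike, the same change comes to -0.3 kcal/mol in the median and to between -0.8 kcal/mol and +0.1 kcal/mol in eight of ten: this step lies inside that span. In the median the class hardly moves, by -0.3 kcal/mol: what matters is the allowance; take what M06-2X/def2-TZVP gives for the barrier of a next step computed alike, add the class's median, and the result estimates the ωB97M-V/def2-TZVP barrier within an allowance of 0.5 kcal/mol: eight of ten or more of the steps counted came within the allowance. If nothing is added, this step's barrier at M06-2X/def2-TZVP is 0.3 kcal/mol off the one at ωB97M-V/def2-TZVP; the sum comes to 5.9 kcal/mol with the median, 0.0 kcal/mol away: within the allowance. This step is one of the 170 steps counted.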